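Let us put the reactant `CN(N)[CH2:1][CH2:9][OH:5]` on the board and read what is drawn. C1 is a methylene carbon. On one side it carries the nitrogen that also bears a methyl group and an amino group; on the other side it is joined to C9. C9 is the carbinol carbon: it bears the hydroxyl oxygen O5, the hydrogen H9 and one further hydrogen. On the product side we have two molecules, `CN([CH3:1])N` and `[H]/[C-:9]=[O+:5]\[H]`. So C1-C9 breaks, C9-H9 breaks and C1-H9 forms. H9 leaves C9 and ends on C1, which thereby becomes a methyl carbon, while C9 keeps only O5 and a single hydrogen. The three reacting atoms C1, C9 and H9 make a three-membered ring at the transition state.

What would one say from the drawing alone? The forecaster reasoned that nothing in the reactant eases this fragmentation, since two strong bonds are given up for one new bond. It reasoned that the nitrogen next to C1 could offer only weak help, and that the oxygen lone pair on O5 could not make up for what is lost. From this it expected a costly climb, and it expected the transition state to be late. On the sequence, the forecaster argued that a hydrogen could not cross an intact carbon-carbon bond (mistaken as a general rule, since hydride shifts in carbocations do just that), so C1-C9 would have to stretch before C1-H9 changes. The forecaster pictured both changes passing through one saddle point, and it expected a path in one stage.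

Now we walk the path, and we need our conventions on the board: barriers are counted from the minimum at the reactant end of the path; unless something else is named they are given in electronic energy, in the gas phase, at B3LYP-D3(BJ)/def2-SVP. For the bonds, by bond order is meant the Wiberg bond order in the IAO basis.

How high is the top? The calculation gives a barrier of 103.8 kcal/mol in electronic energy above the minimum at the reactant end of the path at B3LYP-D3(BJ)/def2-SVP in the gas phase. The calculation also gives a barrier of 104.3 kcal/mol in electronic energy above the minimum at the reactant end of the path at ωB97M-V/def2-TZVP//B3LYP-D3(BJ)/def2-SVP in the gas phase. On the height: the blind forecast of 88.0 kcal/mol for the barrier in electronic energy above the minimum at the reactant end of the path at B3LYP-D3(BJ)/def2-SVP in the gas phase came out 15.8 kcal/mol too low.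

Where along the bond changes does that top sit? In the calculation, the transition state lies at 34% of the stretch of the path in which the bonds change. On the position: the blind forecast that the transition state would be late does not hold: judged by how far the bond changes have come, the transition state is central.

Let us look at the triangle just past the top, and ask where H9 stands between its two carbons and how long the carbon-carbon contact has become. In the calculation, 49% into the stretch of the path in which the bonds change, the electronic energy at B3LYP-D3(BJ)/def2-SVP in the gas phase stands at 99.7 kcal/mol above the minimum at the reactant end of the path; C1-H9 is 1.15 Å long (bond order 0.69), C9-H9 is 1.50 Å long (0.24), C1-C9 is 2.06 Å long (0.27).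

Which of the three bonds moves when? We have a midpoint for each of them. For the bond that forms, C1-H9 is half changed at 35% of the stretch of the path in which the bonds change. For the two that break, C9-H9 is half changed at 33% of that stretch, and C1-C9 is half changed at 32% of that stretch. On the sequence: the blind forecast that C1-C9 would change before C1-H9 along the path stays open: the calculation does not settle it.

Is there any pause on the way, any second episode of bond change? On the shape of the path: the forecast that the path would run in one stage holds: the path has a single stage.

What remains is the product end. There we look at the new methyl group on the nitrogen fragment, at the distance between the two separating pieces, and at the energy where the bond changes are done. In the calculation, 98% into the stretch of the path in which the bonds change, the electronic energy at B3LYP-D3(BJ)/def2-SVP in the gas phase stands at 84.8 kcal/mol above the minimum at the reactant end of the path; C1-H9 is 1.11 Å long (bond order 0.91), C9-H9 is 1.99 Å long (0.05), C1-C9 is 2.54 Å long (0.06).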